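At the reactant end of the path, before any bond has started to change, the molecule is `CCC[C@H:5](C(C)C)[C:4](=O)[CH:7]=[N+:3]=[N-:1]`. C5 is a stereocentre. It bears a propyl group, an isopropyl group, one hydrogen and the carbonyl carbon C4. C4 carries its oxygen and is joined on its other side to C7. C7 has one hydrogen and a double bond to N3. N3 has a formal positive charge and is double-bonded to the terminal nitrogen N1, which has a formal negative charge.

The step in full is `CCC[C@H:5](C(C)C)[C:4](=O)[CH:7]=[N+:3]=[N-:1]>>CCC[C@H:5](C(C)C)[CH:7]=[C:4]=O.[N:3]#[N:1]`. The step drawn here, read from left to right, is a Wolff rearrangement.

Set the two sides of the arrow against each other. On the right stand two molecules, `CCC[C@@H:5]([CH:7]=[C:4]=O)C(C)C` and `[N:3]#[N:1]`. C4 now has only two neighbours, its oxygen and C7. C7 has lost its nitrogen and carries C5 and one hydrogen, and it is doubly bonded to C4. The two nitrogens have become a molecule of their own, joined by a triple bond. Three bonds therefore appear on the list of those that form or break: C5-C7 forms, C5-C4 breaks and C7-N3 breaks. C4-C7 rises to a double bond.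

Three matters stay open. Where on the path does the transition state lie? How high is it? Do the bonds change together or one after the other?

Energies and bond orders need a common footing for these answers. What follows is electronic energy at B3LYP-D3(BJ)/def2-SVP in the gas phase wherever nothing else is named, with each barrier counted from the minimum at the reactant end of the path. Charges are IAO charges and bond orders are Wiberg bond orders in the IAO basis.

Take the position of the saddle point. The transition state comes at 33% of the stretch of the path in which the bonds change. The atoms to watch there are C7, with N3 on one side and C5 on the other, and C4, which still has to give up C5. 33% into the stretch of the path in which the bonds change, the electronic energy at B3LYP-D3(BJ)/def2-SVP in the gas phase stands at 41.7 kcal/mol above the minimum at the reactant end of the path; C5-C7 is 2.24 Å long (bond order 0.17), C5-C4 is 1.61 Å long (0.77), C7-N3 is 2.09 Å long (0.27). Judged by how far the bond changes have come, the transition state is early.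

The height of this point settles the second matter. The calculation gives the step a 41.7 kcal/mol barrier in electronic energy above the minimum at the reactant end of the path at B3LYP-D3(BJ)/def2-SVP in the gas phase. Beside it stands a 33.5 kcal/mol barrier in electronic energy above the minimum at the reactant end of the path at ωB97M-V/def2-TZVP//B3LYP-D3(BJ)/def2-SVP in the gas phase.

Now the sequence. Does the bond from C7 to nitrogen go in step with the two carbon-carbon bonds at C5, or on a schedule of its own? Along the path C7-N3 changes before C5-C7, and along the path C7-N3 changes before C5-C4. At the saddle point the same bond stands out: at the transition state, C7-N3 is further along than C5-C7, and at the transition state, C7-N3 is further along than C5-C4. Each bond also has its own place on the stretch where its change reaches the middle: C7-N3 reaches half of its change at 17% of the stretch of the path in which the bonds change, C5-C7 reaches half of its change at 63% of that stretch, and C5-C4 reaches half of its change at 58% of that stretch.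

Does any intermediate break the path into parts? The path has a single stage.

One more look goes to C5. Which carbon holds it towards the close of the stretch, and where does N3 stand by then? 98% into the stretch of the path in which the bonds change, the electronic energy at B3LYP-D3(BJ)/def2-SVP in the gas phase stands at 0.5 kcal/mol below the minimum at the reactant end of the path; C5-C7 is 1.58 Å long (bond order 0.88), C5-C4 is 2.16 Å long (0.09), C7-N3 is 2.97 Å long (0.00). At 98% of that stretch the path is not yet at its end: the energy there lies 21.8 kcal/mol above the minimum at the product end of the path. The step has a reaction energy in electronic energy between the minima at the two ends of the path at B3LYP-D3(BJ)/def2-SVP in the gas phase that comes to -22.3 kcal/mol. With the geometries unchanged, a better level, ωB97M-V/def2-TZVP, gives this step a reaction energy of -32.3 kcal/mol.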